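Question: in the step `C1C[C:3]([CH:6]=[CH2:2])=[CH:1]C1.c1coc([CH:5]=[S:7])n1>>c1coc([C@@H:5]2[C@H:1]3CCC[C:3]3=[CH:6][CH2:2][S:7]2)n1`, what is each molecule, which bonds are new and which are gone, and what stands at the reacting atoms? The step drawn here, read from left to right, is a hetero-Diels-Alder reaction of a diene with a thiocarbonyl compound.

Answer: the diene `[CH2:2]=[CH:6][C:3]1=[CH:1]CCC1` is a cyclopentene with a vinyl group on the ring. C1 is a ring carbon with one hydrogen, and a ring methylene group stands beside it. C3 is the ring carbon joined to C1 by the ring double bond; it has no hydrogen and carries the vinyl group, whose inner carbon is C6 and whose methylene end is C2. The thiocarbonyl compound `[S:7]=[CH:5]c1ncco1` is a thioaldehyde: C5 has one hydrogen and a double bond to S7, and it is attached to an oxazole ring at the carbon between the ring oxygen and the ring nitrogen. The product `[CH:6]1=[C:3]2CCC[C@@H:1]2[C@@H:5](c2ncco2)[S:7][CH2:2]1` is a single bicyclic molecule. Its six-membered ring holds C5, C1, C3, C6, C2 and S7, and it shares C1-C3 with the five-membered carbon ring. Two bonds form: C1-C5 and C2-S7. C1-C3 drops to a single bond, as do C6-C2 and C5-S7, and C3-C6 rises to a double bond. C1 and C5 each keep one hydrogen and are drawn with a defined configuration.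

Each reaction energy is taken between the separate, relaxed molecules of the two sides; both levels are run on one set of geometries, from B3LYP-D3(BJ)/def2-SVP; the comparison is of electronic energies in the gas phase. The reaction energy of this step is -37.7 kcal/mol at B3LYP-D3(BJ)/def2-SVP, -32.6 kcal/mol at B3LYP-D3(BJ)/def2-TZVP: the reaction energy shifts by +5.1 kcal/mol. For this class (160 counted steps), the shift has its median at +5.4 kcal/mol; +4.4 kcal/mol to +6.3 kcal/mol holds eight of ten; this step is among those counted and lies inside that span. For a further step of this class, the reaction energy at B3LYP-D3(BJ)/def2-TZVP is estimated as the one at B3LYP-D3(BJ)/def2-SVP plus 5.4 kcal/mol, allowing 1.0 kcal/mol, that span's farthest reach from its median; it is the shift's spread that the margin measures: how near either level comes to the true value is another matter. On this step: -37.7 kcal/mol plus 5.4 kcal/mol gives -32.3 kcal/mol; the value computed at B3LYP-D3(BJ)/def2-TZVP is -32.6 kcal/mol, a gap of 0.3 kcal/mol, inside the margin; taken over unchanged, the value at B3LYP-D3(BJ)/def2-SVP would lie 5.1 kcal/mol from the one at B3LYP-D3(BJ)/def2-TZVP. With the geometries unchanged, a better level, ωB97M-V/def2-TZVP, gives this step a reaction energy of -42.7 kcal/mol.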